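Question: for the exo addition of `[CH2:1]=[N+:5](C)[N-:9]C(C)=O` to `C/[CH:3]=[CH:7]/OC`, giving the five-membered ring of `CO[C@@H]1CN(C)N(C(C)=O)[C@H]1C`, how high is the barrier, how long are the two new bonds at the saddle point, and where along the way does that saddle point lie?

The forecaster thought at once of a dipole adding across a carbon-carbon double bond in one kinetic event. It reasoned that the methylene end would be the electrophilic terminus of the dipole and that the acylated nitrogen would be the nucleophilic one. The forecaster argued that the methoxy group would push electron density onto the methyl-bearing carbon of the alkene, so that the other alkene carbon would be comparatively poor in electrons. With the ends paired as drawn, the forecaster judged that neither new bond would be a clean match of nucleophile and electrophile. From this the forecaster inferred that the carbon-carbon contact should be the shorter of the two, since repulsion between the nitrogen and its carbon partner would delay the other bond. It reasoned further that the acetyl group would make the nitrogen a weaker nucleophile. The forecaster concluded that the barrier should be of middling height, because the polar match would be missing and some conjugation of the acetyl group would have to be given up. From the lengths it pictured, the forecaster expected a central transition state.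

Now the calculation. To fix the names, partner A is `[CH2:1]=[N+:5](C)[N-:9]C(C)=O`, which bears C1, N5 and N9, and partner B is `C/[CH:3]=[CH:7]/OC`, which bears C3 and C7. As drawn, C1-C7 forms and N9-C3 forms, and a ring closes. In the calculation, the path has a single stage, and the saddle point has a single imaginary frequency of 366i cm-1.

The geometry comes next. The optimised saddle point shows a C1-C7 distance of 2.18 Å at the transition state. On this carbon-carbon contact, the forecast of 2.22 Å for C1-C7 came out 0.04 Å too long, which counts as a hit. The other contact appears with an N9-C3 distance of 2.27 Å. The forecast of 2.32 Å for N9-C3 came out 0.05 Å too long, which counts as a hit.

The energy needs a convention: unless something else is named, an energy here is an electronic energy at PBE0-D3(BJ)/def2-TZVP on geometries from B3LYP-D3(BJ)/def2-SVP in the gas phase, and a barrier is counted from the separated molecules. Splitting the climb into its parts, the 15.7 kcal/mol of electronic energy to distort partner A, the 11.1 kcal/mol of electronic energy to distort partner B and the electronic interaction energy of -17.1 kcal/mol between them add up to the barrier of 9.7 kcal/mol in electronic energy above the separated molecules at B3LYP-D3(BJ)/def2-SVP in the gas phase. With the choice of functional and basis set varied, on the geometries optimised at B3LYP-D3(BJ)/def2-SVP, the saddle point's and those of the minima on both sides, the barrier in electronic energy above the separated molecules in the gas phase comes to 9.7 kcal/mol at B3LYP-D3(BJ)/def2-SVP, 13.8 kcal/mol at B3LYP-D3(BJ)/def2-TZVP, 16.4 kcal/mol at M06-2X/def2-TZVP, 15.7 kcal/mol at ωB97M-V/def2-TZVP and 12.4 kcal/mol at PBE0-D3(BJ)/def2-TZVP. As to the height, the blind forecast of 15.0 kcal/mol for the barrier in electronic energy above the separated molecules at PBE0-D3(BJ)/def2-TZVP//B3LYP-D3(BJ)/def2-SVP in the gas phase came out 2.6 kcal/mol too high. The ring closure ends with a -45.3 kcal/mol reaction energy in electronic energy between the separate, relaxed molecules of the two sides at PBE0-D3(BJ)/def2-TZVP//B3LYP-D3(BJ)/def2-SVP in the gas phase.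

There remains the place of the saddle point on the way from reactants to product. A word on terms: by bond order is meant the Wiberg bond order in the IAO basis, by charge the IAO charge, at B3LYP-D3(BJ)/def2-SVP. Bond by bond, C1-C7 has covered 38% of the way to its product bond order at the transition state, and N9-C3 has covered 28% of the way to its product bond order. Over both, the two forming bonds have made 33% of their change in bond order on average. Regarding its position, the blind forecast that the transition state would be central does not hold: this is an early transition state. Endo and exo go by the alkene's methyl group here, and not by its ether group.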